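In `COC(=O)[CH:4]=[N+:8]=[N-:9]` the ester group sits on C4, the carbon of the diazo unit, and N9 is its terminal nitrogen. In `CC(=O)N(C)C[C:2]#[CH:5]` C5 is the end of the triple bond and bears a hydrogen, while C2 bears the methylene group attached to the amide nitrogen. The step as drawn is `COC(=O)[CH:4]=[N+:8]=[N-:9].CC(=O)N(C)C[C:2]#[CH:5]>>COC(=O)[C@H:4]1[N:8]=[N:9][C:2](CN(C)C(C)=O)=[CH:5]1`. As drawn, from left to right, this step is a 1,3-dipolar cycloaddition of a diazo compound to an alkyne. Two bonds form, C4-C5 and N9-C2, C2-C5 drops from a triple to a double bond, and C4-N8 drops to a single bond. The product `COC(=O)[C@@H:4]1[CH:5]=[C:2](CN(C)C(C)=O)[N:9]=[N:8]1` has a ring of five atoms in which C4 keeps its hydrogen and its ester group. In the calculation the reacting atoms at the transition state form a ring of five atoms, and the transition state is s-trans: the non-reacting carbonyl group on C4 has its oxygen on the side of its bond to C4 away from the double bond C4-N8.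

One would expect the alkyne to be a poor partner for the diazo compound. The forecaster reasoned that the ester group would activate the dipole only mildly. The forecaster concluded that these two features would set the barrier. The step should be strongly downhill because two new single bonds and two ordinary double bonds would replace a triple bond and a cumulated dipole. The forecaster reasoned that a saturated C4 would temper that release of energy.

Which number counts as the barrier depends on what is counted, and the first choice is the kind of energy. Unless the sentence names something else, read every energy as electronic energy at ωB97M-V/def2-TZVP on geometries from B3LYP-D3(BJ)/def2-SVP in the gas phase and every barrier as measured from the separated molecules. The bare electronic energy comes first, and the saddle point stands at an 18.4 kcal/mol barrier above the separated molecules, in electronic energy at ωB97M-V/def2-TZVP//B3LYP-D3(BJ)/def2-SVP in the gas phase. The blind forecast of 16.0 kcal/mol for the barrier in electronic energy above the separated molecules at ωB97M-V/def2-TZVP//B3LYP-D3(BJ)/def2-SVP in the gas phase came out 2.4 kcal/mol too low.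

With zero-point energy the count comes to a 19.8 kcal/mol barrier above the separated molecules, in electronic energy with zero-point energy at ωB97M-V/def2-TZVP//B3LYP-D3(BJ)/def2-SVP in the gas phase. The enthalpy of activation is the difference in enthalpy between the transition state and the starting point: electronic energy plus the zero-point and thermal energy of motion. Enthalpy places the saddle point at a 19.2 kcal/mol barrier above the separated molecules, in enthalpy at ωB97M-V/def2-TZVP//B3LYP-D3(BJ)/def2-SVP in the gas phase. At B3LYP-D3(BJ)/def2-SVP in the gas phase, enthalpy in place of electronic energy moves the barrier, counted from the separated molecules, by 0.8 kcal/mol: the two values count as about the same. Free energy brings a 33.5 kcal/mol barrier above the separated molecules, in free energy (harmonic, 1 atm) at ωB97M-V/def2-TZVP//B3LYP-D3(BJ)/def2-SVP in the gas phase. Treating the low modes after Grimme gives a 34.2 kcal/mol barrier above the separated molecules, in free energy (low modes after Grimme, 1 atm) at ωB97M-V/def2-TZVP//B3LYP-D3(BJ)/def2-SVP in the gas phase. The change of standard state gives a 31.6 kcal/mol barrier above the separated molecules, in free energy (harmonic, 1 M) at ωB97M-V/def2-TZVP//B3LYP-D3(BJ)/def2-SVP in the gas phase. Both treatments appear in a 32.3 kcal/mol barrier above the separated molecules, in free energy (low modes after Grimme, 1 M) at ωB97M-V/def2-TZVP//B3LYP-D3(BJ)/def2-SVP in the gas phase.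

A second starting point is the complex that the two partners form. From it the climb comes out as a 25.1 kcal/mol barrier above the complex of the two partners, in electronic energy at ωB97M-V/def2-TZVP//B3LYP-D3(BJ)/def2-SVP in the gas phase. The same start gives a 27.7 kcal/mol barrier above the complex of the two partners, in free energy (harmonic, 1 atm) at ωB97M-V/def2-TZVP//B3LYP-D3(BJ)/def2-SVP in the gas phase. Counted from the complex of the two partners the barrier in electronic energy at B3LYP-D3(BJ)/def2-SVP in the gas phase is 9.7 kcal/mol higher than counted from the separated molecules. The depth of the complex is no sharp number here: in a double-zeta basis close partners borrow each other's basis functions, and that lowers both the complex and the transition state by a few kcal/mol against the separated molecules.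

Now the end of the path. The step has a -50.7 kcal/mol reaction energy between the separate, relaxed molecules of the two sides, in electronic energy at ωB97M-V/def2-TZVP//B3LYP-D3(BJ)/def2-SVP in the gas phase. The blind forecast of -42.0 kcal/mol for the reaction energy in electronic energy between the separate, relaxed molecules of the two sides at ωB97M-V/def2-TZVP//B3LYP-D3(BJ)/def2-SVP in the gas phase came out 8.7 kcal/mol too high. The path shows a -41.7 kcal/mol reaction energy between the minima at the two ends of the path, in electronic energy at ωB97M-V/def2-TZVP//B3LYP-D3(BJ)/def2-SVP in the gas phase. The same path shows a -38.1 kcal/mol reaction energy between the minima at the two ends of the path, in electronic energy at B3LYP-D3(BJ)/def2-SVP in the gas phase.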